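At the reactant end of the path no bond has started to change yet, and the step as drawn reads `C1CC1[NH2+:7][BH3-:1].CC(C)[CH:8]=[O:6]>>C1CC1[NH:7][BH2:1].CC(C)[CH2:8][OH:6]`.

As drawn, from left to right, this step is a transfer of two hydrogens from an amine borane to a carbonyl group.

Which molecule brings the two hydrogens? The amine borane `C1CC1[NH2+:7][BH3-:1]` does. Its nitrogen, N7, is bonded to the boron B1, to a cyclopropyl group and to two hydrogens, one of them named H7. B1 carries three hydrogens, one of them named H1. As drawn, N7 bears a formal positive charge and B1 a formal negative charge.

Which molecule receives them? The aldehyde `CC(C)[CH:8]=[O:6]` does. Its carbonyl carbon, C8, is double-bonded to O6, carries one hydrogen of its own and is bonded to an isopropyl group, whose central carbon bears two methyl groups and stands next to C8. O6 is bonded to C8 alone.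

Which bonds form and which break? Two bonds form: H1-C8 and H7-O6. Two bonds break: B1-H1 and H7-N7. H1 thus passes from the boron to the carbonyl carbon, and H7 passes from the nitrogen to the carbonyl oxygen. C8-O6 drops to a single bond.

What remains of each molecule at the product end? On one side stands `[BH2:1][NH:7]C1CC1`: N7 keeps the cyclopropyl group and one hydrogen, B1 keeps two hydrogens, the two atoms stay bonded to each other, and neither carries a formal charge. On the other side stands the alcohol `CC(C)[CH2:8][OH:6]`: C8 holds two hydrogens and the isopropyl group, and O6 holds the former H7 as its hydroxyl hydrogen.

Which groups stand at the atoms that react? The cyclopropyl group sits on N7, the atom that gives up H7. The isopropyl group sits on C8, the atom that takes up H1. B1 bears hydrogens and N7, and O6 bears C8, with no carbon group added at either atom.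

At B3LYP-D3(BJ)/def2-SVP in the gas phase: electronic energies, counted from the complex of the two partners; a bond's progress is the share made of its change in Wiberg bond order between the path's two ends.

This step's barrier is 9.6 kcal/mol and its reaction energy -15.4 kcal/mol.

At the saddle point H7-O6 measures 1.36 Å (bond order 0.29), H1-C8 measures 1.38 Å (bond order 0.43), H7-N7 measures 1.15 Å (bond order 0.60) and B1-H1 measures 1.38 Å (bond order 0.51).

On the mean the four forming and breaking bonds have come 38% of their way at the saddle point; the 235 steps of its class computed alike show a median of 38%, eight of ten between 34% and 40%: this step lies inside that span.

Halved at the median of their reaction energies, -17.5 kcal/mol, these steps show a median of 36% at the saddle points of the more downhill half and of 39% in the other half: in this class the bonds have come less far at the saddle points of the more downhill steps; this step is of the less downhill half.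

Its class beside two others computed alike, in the order of their median reaction energies; each gives that median and the median of how far the bonds have come at the saddle points: 204 steps of the kind a 1,3-dipolar cycloaddition of an azide to an alkyne: -66.6 kcal/mol, 22%; this step's own class, 235 steps: -17.5 kcal/mol, 38%; 155 steps of the kind a 1,3-borotropic shift of an allylboron compound: +4.5 kcal/mol, 54%.

A next step of this step's class has 4 points to allow for around the class's median: eight of ten or more of its steps keep within that; less far the more downhill that next step is.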